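I have one step in front of me: `c1ccc(S[C:8]([CH:6]=[CH2:7])=[CH2:5])cc1.CC(=O)[C:1]#[CH:4]>>CC(=O)[C:1]1=[CH:4][CH2:7][CH:6]=[C:8](Sc2ccccc2)[CH2:5]1`. The forecaster thought that the ketone would polarize the triple bond next to it. It reasoned that the sulfur group on C8 would feed electron density into the two double bonds and raise their highest filled orbital. It expected that density to gather at C5. The forecaster reasoned that the ketone would lower the empty orbital of the triple bond and make C4 the more electrophilic site. The forecaster judged that C5 paired with C1 would leave the strongest donor and acceptor sites mismatched. It thought that this mismatch would weaken the orbital boost and leave the barrier only partly lowered. The forecaster expected C7-C4 to be the shorter contact, since an unsubstituted end would meet the electrophilic end of the alkyne. It expected C5-C1 to stay longer, mistakenly counting a substituted carbon on each side, though of the two only C1 is substituted. Both contacts should remain stretched past a full single bond. The forecaster concluded that the transition state would be central.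

Now I turn to the calculation.

As drawn, from left to right, this step is a Diels-Alder reaction with an alkyne as the dienophile.

Turning an acyl group about its bond to the alkyne carbon can give more than one saddle point, and only one of them is given here, so its barrier is not shown to be the lowest; in a check of twelve reactions of ester and ketone alkynes (b3lyp-d3bj with def2-svp, three starts each, one group turned) two or three were found, the next about as high as the lowest on ten.

Partner A is `[CH2:7]=[CH:6][C:8](=[CH2:5])Sc1ccccc1`, which bears C5, C6, C7 and C8, and partner B is `[CH:4]#[C:1]C(C)=O`, which bears C1 and C4.

I read the drawing before any number. C8 carries the sulfur, and the sulfur carries the phenyl ring. C1 carries the acetyl group. C4 carries one hydrogen. C5 and C7 are the two end carbons of partner A. Two bonds form: C7-C4 and C5-C1. The product ring has six atoms. C6-C8 rises to a double bond. C7-C6 drops to a single bond, and so does C8-C5. C4-C1 is drawn triple on the left side and double on the right. No bond breaks as drawn.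

Does the path stop anywhere on the way? The path has a single stage. I go straight to the saddle point and take the contact at C4. There the calculation has C7-C4 at 2.16 Å at the transition state. The forecast of 2.15 Å for C7-C4 is 0.01 Å shorter than the calculated value and counts as a hit. The finished bond stands at C7-C4 at 1.49 Å at the product end of the path.

Now the contact at C1. The optimised structure has C5-C1 at 2.44 Å at the transition state. The forecast of 2.35 Å for C5-C1 is 0.09 Å shorter than the calculated value and counts as a hit. In the product I find C5-C1 at 1.51 Å at the product end of the path.

I switch from lengths to bonding. Bond orders are Wiberg bond orders in the IAO basis and charges are IAO charges, at B3LYP-D3(BJ)/def2-SVP. Now I ask how far each bond has come. For the forming pair I read a bond order of 0.36 for C7-C4 at the transition state and a bond order of 0.22 for C5-C1. In terms of progress, C7-C4 has made 34% of its change in bond order, and C5-C1 has made 21% of its change in bond order. The two forming bonds have made 28% of their change in bond order on average. The old bonds belong here too. Around the ring I find a bond order of 1.28 for C6-C8, a bond order of 1.54 for C7-C6 and a bond order of 1.56 for C8-C5. The bond between the alkyne carbons carries a bond order of 2.48 for C4-C1. For the forming pair the calculation has a synchronicity of 0.77 at the transition state. On the look of the saddle point, the blind forecast that the transition state would be central does not hold: this is an early transition state.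

Before I count any energy, I fix one convention: unless something else is named, an energy here is an electronic energy at ωB97M-V/def2-TZVP on geometries from B3LYP-D3(BJ)/def2-SVP in the gas phase and a barrier is counted from the separated molecules. I begin with the orbitals. Partner A offers the HOMO of partner A at -5.9 eV at B3LYP-D3(BJ)/def2-SVP, and partner B offers the LUMO of partner B at -1.8 eV at B3LYP-D3(BJ)/def2-SVP. Which pairing sits closer? The gap from the HOMO of partner A to the LUMO of partner B at B3LYP-D3(BJ)/def2-SVP, 4.1 eV, is smaller than the gap from the HOMO of partner B to the LUMO of partner A at B3LYP-D3(BJ)/def2-SVP, 6.4 eV.

Then I count charge across the pair. Partner A has given up 0.12 e of charge at the transition state, and partner B has taken up 0.12 e of charge at the transition state.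

Next comes the price of the shape. Partner A needs 15.7 kcal/mol of electronic energy to distort partner A into its transition-state shape at B3LYP-D3(BJ)/def2-SVP in the gas phase. Partner B needs 9.4 kcal/mol of electronic energy to distort partner B into its transition-state shape at B3LYP-D3(BJ)/def2-SVP in the gas phase. Against those costs stands an electronic interaction energy of -14.8 kcal/mol between the two distorted partners at the transition state at B3LYP-D3(BJ)/def2-SVP in the gas phase.

I note where the step ends: the calculation has a reaction energy that comes to -69.2 kcal/mol in electronic energy between the separate, relaxed molecules of the two sides at ωB97M-V/def2-TZVP//B3LYP-D3(BJ)/def2-SVP in the gas phase.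

Last comes the climb itself. The geometry level alone gives a 10.2 kcal/mol barrier in electronic energy above the separated molecules at B3LYP-D3(BJ)/def2-SVP in the gas phase. The figure I carry forward is a 16.6 kcal/mol barrier in electronic energy above the separated molecules at ωB97M-V/def2-TZVP//B3LYP-D3(BJ)/def2-SVP in the gas phase. The blind forecast of 22.0 kcal/mol for the barrier in electronic energy above the separated molecules at ωB97M-V/def2-TZVP//B3LYP-D3(BJ)/def2-SVP in the gas phase lies 5.4 kcal/mol over the calculated value.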